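Which bonds are new and which are gone on the product side of the step `CC(C)[C:3]#[N+:6][O-:7].C/[CH:9]=[N:1]/C>>CC(C)[C:3]1=[N:6][O:7][C@H:9](C)[N:1]1C`, and what sits at the reacting atoms? On the left, an isopropyl group sits on C3, which is triply bonded to N6; N6 bears a formal positive charge and carries O7, which bears a formal negative charge. In the partner, C9 carries a methyl group and one hydrogen, N1 carries a methyl group, and a double bond joins C9 to N1. As drawn, from left to right, this step is a 1,3-dipolar cycloaddition of a nitrile oxide to an imine. The product, `CC(C)[C:3]1=[N:6][O:7][C@H:9](C)[N:1]1C`, is a single five-membered ring of C3, N6, O7, C9 and N1, and it bears no formal charge. C3-N1 is a new bond, and O7-C9 is a new bond. What is gone is the double bond of the imine: N1-C9 drops to a single bond. C3-N6, triple on the left, stands as a double bond on the right. C9 is a stereocentre on the right, drawn with one configuration. N1 there is bonded to three carbons: C3, C9 and its methyl group. The energies are electronic, in the gas phase; by reaction energy is meant the difference between the separate, relaxed molecules of the two sides; one set of geometries, optimised at B3LYP-D3(BJ)/def2-SVP, serves both levels. This step's reaction energy is -43.3 kcal/mol at M06-2X/def2-TZVP and -46.1 kcal/mol at ωB97M-V/def2-TZVP: a shift of -2.8 kcal/mol. Within the class, over 77 counted steps, the median shift is -2.8 kcal/mol and eight of ten fall between -3.6 kcal/mol and -1.8 kcal/mol; not among those counted, this step lies inside that span. Given a further step of the class, take 2.8 kcal/mol off the value at M06-2X/def2-TZVP, and the result estimates that step's reaction energy at ωB97M-V/def2-TZVP, usually to within 1.0 kcal/mol (how far that span reaches from its median); the margin tells how well the one level can stand in for the other in this class, not how accurate either is. On this step -43.3 kcal/mol less 2.8 kcal/mol gives -46.1 kcal/mol, which is the value computed at ωB97M-V/def2-TZVP to the tenth; taken over unchanged, the value at M06-2X/def2-TZVP would lie 2.8 kcal/mol from the one at ωB97M-V/def2-TZVP.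

How often such an estimate holds was counted on some computed cases of the class; for further cases it may hold less often.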